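`C[C@H:3]1[CH:2]=[C:5](Cl)[CH2:6][O:7][C:4]1=O>>C/[CH:3]=[CH:2]/[C:5](Cl)=[CH2:6].O=[C:4]=[O:7]`

`C[C@@H:3]1[CH:2]=[C:5](C(F)(F)F)[CH2:6][O:7][C:4]1=O>>C/[CH:3]=[CH:2]/[C:5](C(F)(F)F)=[CH2:6].O=[C:4]=[O:7]`

One class holds both reactions shown: taken from left to right as drawn, either one is a retro-hetero-Diels-Alder loss of carbon dioxide from a 3,6-dihydro-2-pyranone to a diene.

Apart from the configuration drawn at C3, which does not affect the energies, the single change between the two structures is the group on C5: a chlorine atom in the chloro member, a trifluoromethyl group in the trifluoromethyl member. On the left-hand side of each reaction stands one molecule, built around a six-membered ring. That ring runs C3, C2, C5, C6, O7, C4 and back to C3, with a double bond between C2 and C5 and a carbonyl oxygen on C4. On the right-hand side stand two molecules: an open-chain diene, which contains C3, C2, C5 and C6, and carbon dioxide, which contains C4 and O7. In both members, C3-C4 and C6-O7 are lost, and the ring is gone with them. C3-C2 rises to a double bond, C5-C6 rises to a double bond, and O7-C4 rises to a double bond. C2-C5 drops to a single bond. On the left-hand side the varied group sits on C5, an atom of two bonds that change, and next to C6, one end of the broken C6-O7 bond. On the right-hand side it sits on that same C5, an inner carbon of the diene, bonded to C2 and C6.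

For both members the reaction energy is taken between the separate, relaxed molecules of the two sides, right-hand side less left-hand side; the four numbers rest on the structures optimised in the gas phase; the level B3LYP-D3(BJ)/def2-SVP and electronic energy are common to the four reaction energies; lower means further towards the negative; at 1.0 kcal/mol or less apart, two reaction energies are too close to call.

The reaction energies in the gas phase are -1.6 kcal/mol (the chloro member) and 0.5 kcal/mol (the trifluoromethyl member): the chloro member is lower in reaction energy by 2.1 kcal/mol.

In a conductor-like polarizable continuum model of acetonitrile the reaction energy of the chloro member is 1.0 kcal/mol and that of the trifluoromethyl member 3.7 kcal/mol: the chloro member is lower in reaction energy by 2.7 kcal/mol.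

On paper, the trifluoromethyl member's reaction forwards and the chloro member's backwards add up to an exchange, whose energy is the trifluoromethyl member's reaction energy less the chloro member's.

The step from the gas phase to the conductor-like model of acetonitrile changes the reaction energy of the chloro member by +2.6 kcal/mol and that of the trifluoromethyl member by +3.2 kcal/mol; that takes the difference from +2.1 kcal/mol to +2.7 kcal/mol: a change of 0.6 kcal/mol.

From 247 reactions of this class 300 pairs were formed and counted: 0.5 kcal/mol is the median size of a difference's change, 3.2 kcal/mol that of a reaction energy's shift; in eight pairs out of ten the change is 1.0 kcal/mol or less; ranking is possible in the gas phase for 215 pairs: in the conductor-like model of acetonitrile the ranking comes out the same in 198, opposite in 1, too close to call in 16; this pair is part of that count.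

On a further pair from this class, the difference in the gas phase is kept as the estimate in the conductor-like model of acetonitrile, with 1.0 kcal/mol either way covering eight cases out of ten; of the 215 ranked pairs the ranking survives in 198; for a single reaction energy the median shift is 3.2 kcal/mol, two times the difference's 0.5 kcal/mol or more; what is measured is the change of medium, not the error of the continuum model.

This pair's own difference changes by 0.6 kcal/mol between the two settings, within the rule's 1.0 kcal/mol; in the gas phase as in the conductor-like model of acetonitrile, the lower reaction energy belongs to the chloro member.

How often such an estimate holds was counted on some computed cases of the class; for further cases it may hold less often.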